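Read the groups on the reacting carbons of the step `CO/[CH:1]=[CH:7]/[CH:8]=[CH:2]/C.CC(=O)[C:4]#[CH:3]>>CO[C@H:1]1[CH:7]=[CH:8][C@@H:2](C)[CH:3]=[C:4]1C(C)=O`. On the chain C1, C7, C8, C2, a methoxy group stands on C1 and a methyl group on C2, the two terminal carbons, while C7 and C8 carry hydrogen alone. On the alkyne, C3 carries hydrogen and C4 carries a methyl ketone, joined through its carbonyl carbon. The new bonds are C2-C3 and C1-C4. The drawn product holds a six-membered ring. In it C7-C1 and C2-C8 drop to a single bond, C8-C7 rises to a double bond, and C3-C4 is a double bond where the alkyne had a triple bond.

The step drawn here, read from left to right, is a Diels-Alder reaction with an alkyne as the dienophile. Turning an acyl group about its bond to the alkyne carbon can give more than one saddle point, and only one of them is given here, so its barrier is not shown to be the lowest; in a check of twelve reactions of ester and ketone alkynes (b3lyp-d3bj with def2-svp, three starts each, one group turned) two or three were found, the next about as high as the lowest on ten.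

The forecaster reasoned that the methoxy group would push electron density into the diene and that the ketone would pull density from the alkyne. The forecaster expected these donor and acceptor groups to pull the barrier below that of an unsubstituted diene with an unactivated alkyne. It reasoned that the folded shape the diene must adopt and the methyl and methoxy groups at its termini would eat back part of that gain. The forecaster thought that a triple bond turning into a ring double bond would release more energy than the alkene case, since the first pi bond of an alkyne should be the weaker one. It expected the lost conjugation of the methoxy group and of the diene to stand against this gain, along with new eclipsing at the two new stereocentres. It assumed that the ketone would stay conjugated with the C3-C4 double bond and would lose little there. The forecaster concluded that the step would still run downhill.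

The level is ωB97M-V/def2-TZVP//B3LYP-D3(BJ)/def2-SVP in the gas phase, the energies are given in electronic energy and a barrier is counted from the separated molecules, unless something else is named. The calculation finds a barrier of 15.7 kcal/mol above the separated molecules, in electronic energy at ωB97M-V/def2-TZVP//B3LYP-D3(BJ)/def2-SVP in the gas phase. The blind forecast of 18.0 kcal/mol for the barrier in electronic energy above the separated molecules at ωB97M-V/def2-TZVP//B3LYP-D3(BJ)/def2-SVP in the gas phase lies 2.3 kcal/mol over the calculated value.

Zero-point energy is the first term to enter, and the saddle point then stands at a barrier of 17.1 kcal/mol above the separated molecules, in electronic energy with zero-point energy at ωB97M-V/def2-TZVP//B3LYP-D3(BJ)/def2-SVP in the gas phase. The enthalpy count comes to a barrier of 16.4 kcal/mol above the separated molecules, in enthalpy at ωB97M-V/def2-TZVP//B3LYP-D3(BJ)/def2-SVP in the gas phase. The free energy of activation is the difference in Gibbs free energy between the saddle point and the chosen starting state, the quantity that enters a rate expression at a given temperature and standard state. With the harmonic treatment the step carries a barrier of 30.5 kcal/mol above the separated molecules, in free energy (harmonic, 1 atm) at ωB97M-V/def2-TZVP//B3LYP-D3(BJ)/def2-SVP in the gas phase. The treatment of the low modes is the next point, and it gives a barrier of 30.9 kcal/mol above the separated molecules, in free energy (low modes after Grimme, 1 atm) at ωB97M-V/def2-TZVP//B3LYP-D3(BJ)/def2-SVP in the gas phase. The standard state is the remaining choice, and the harmonic value becomes a barrier of 28.6 kcal/mol above the separated molecules, in free energy (harmonic, 1 M) at ωB97M-V/def2-TZVP//B3LYP-D3(BJ)/def2-SVP in the gas phase. Its low-mode counterpart is a barrier of 29.0 kcal/mol above the separated molecules, in free energy (low modes after Grimme, 1 M) at ωB97M-V/def2-TZVP//B3LYP-D3(BJ)/def2-SVP in the gas phase.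

Each of these values starts from the separated molecules. The other zero is the complex that the two partners form at the reactant end of the path. From that minimum the calculation reports a barrier of 17.8 kcal/mol above the complex of the two partners, in electronic energy at ωB97M-V/def2-TZVP//B3LYP-D3(BJ)/def2-SVP in the gas phase. Its harmonic counterpart is a barrier of 22.1 kcal/mol above the complex of the two partners, in free energy (harmonic, 1 M) at ωB97M-V/def2-TZVP//B3LYP-D3(BJ)/def2-SVP in the gas phase. The low-mode version is a barrier of 20.5 kcal/mol above the complex of the two partners, in free energy (low modes after Grimme, 1 M) at ωB97M-V/def2-TZVP//B3LYP-D3(BJ)/def2-SVP in the gas phase.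

There remains the place where the step leads. The path ends with a reaction energy that comes to -59.8 kcal/mol between the minima at the two ends of the path, in electronic energy at ωB97M-V/def2-TZVP//B3LYP-D3(BJ)/def2-SVP in the gas phase. The step shows a reaction energy that comes to -61.8 kcal/mol between the separate, relaxed molecules of the two sides, in electronic energy at ωB97M-V/def2-TZVP//B3LYP-D3(BJ)/def2-SVP in the gas phase. The blind forecast of -44.0 kcal/mol for the reaction energy in electronic energy between the separate, relaxed molecules of the two sides at ωB97M-V/def2-TZVP//B3LYP-D3(BJ)/def2-SVP in the gas phase lies 17.8 kcal/mol over the calculated value.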